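The question: for the step `O=[C:2]1[CH:8]=[C:4](C2CC2)[C@H:7]1F>>O=[C:2]=[CH:8]/[C:4](C1CC1)=[CH:7]/F`, how high is the barrier at each of five levels of theory, and what does the passage from one level to another do to that number?

The bond to break is C2-C7, the ring bond between the carbonyl carbon C2 and C7, the carbon that carries the fluorine. No bond forms between atoms that were apart. Three bonds change order: C2-C8 rises to a double bond, which leaves C2 with a double bond on each side, to the oxygen and to C8; C4-C7 rises to a double bond; and C8-C4 drops to a single bond. The cyclopropyl group stays on C4 and the fluorine stays on C7. The four-membered ring of the reactant is gone in the product, and the cyclopropyl ring remains. As drawn, from left to right, this step is an electrocyclic ring opening of a cyclobutenone to a vinylketene.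

The saddle point of this step and the minima on both sides were optimised at B3LYP-D3(BJ)/def2-SVP, and each further level is a single point on those geometries. The level is B3LYP-D3(BJ)/def2-SVP in the gas phase and the energies are given in electronic energy, unless something else is named; a barrier is counted from the reactant at its lowest located minimum. What does each further level do to the barrier, and which way does each shift go? How high is the barrier then at each level, and where does the reaction energy come out? The shifts come first, one functional after another, and within each functional one basis set after the other.

Take first the level that has the basis set of the optimisation: going from B3LYP-D3(BJ)/def2-SVP to PBE0-D3(BJ)/def2-SVP//B3LYP-D3(BJ)/def2-SVP, in electronic energy in the gas phase, raises the barrier, counted from the reactant at its lowest located minimum, by 2.6 kcal/mol. With the second basis set for that functional, going from B3LYP-D3(BJ)/def2-SVP to PBE0-D3(BJ)/def2-TZVP//B3LYP-D3(BJ)/def2-SVP, in electronic energy in the gas phase, raises the barrier, counted from the reactant at its lowest located minimum, by 2.3 kcal/mol. The other functional comes next, and for it going from B3LYP-D3(BJ)/def2-SVP to M06-2X/6-31G(d)//B3LYP-D3(BJ)/def2-SVP, in electronic energy in the gas phase, raises the barrier, counted from the reactant at its lowest located minimum, by 3.8 kcal/mol. With its second basis set, going from B3LYP-D3(BJ)/def2-SVP to M06-2X/6-311+G(d,p)//B3LYP-D3(BJ)/def2-SVP, in electronic energy in the gas phase, raises the barrier, counted from the reactant at its lowest located minimum, by 3.4 kcal/mol.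

Now the barriers themselves, in the same order of levels, beginning with the level of the optimisation. For the opening of the ring, the calculation finds a barrier of 21.3 kcal/mol in electronic energy above the reactant at its lowest located minimum at B3LYP-D3(BJ)/def2-SVP in the gas phase. The first single point yields a barrier of 23.9 kcal/mol in electronic energy above the reactant at its lowest located minimum at PBE0-D3(BJ)/def2-SVP//B3LYP-D3(BJ)/def2-SVP in the gas phase. The second single point comes out with a barrier of 23.6 kcal/mol in electronic energy above the reactant at its lowest located minimum at PBE0-D3(BJ)/def2-TZVP//B3LYP-D3(BJ)/def2-SVP in the gas phase. The third has a barrier of 25.1 kcal/mol in electronic energy above the reactant at its lowest located minimum at M06-2X/6-31G(d)//B3LYP-D3(BJ)/def2-SVP in the gas phase. The fourth has a barrier of 24.7 kcal/mol in electronic energy above the reactant at its lowest located minimum at M06-2X/6-311+G(d,p)//B3LYP-D3(BJ)/def2-SVP in the gas phase.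

Now the two sides of the step, `O=C1C=C(C2CC2)[C@H]1F` and `O=C=C/C(=C/F)C1CC1`, in that order of levels once more. For the ring opening as drawn, the optimisation level has a reaction energy in electronic energy between the separate, relaxed molecules of the two sides at B3LYP-D3(BJ)/def2-SVP in the gas phase that comes to -1.9 kcal/mol. The first single point yields a reaction energy in electronic energy between the separate, relaxed molecules of the two sides at PBE0-D3(BJ)/def2-SVP//B3LYP-D3(BJ)/def2-SVP in the gas phase that comes to 2.4 kcal/mol. The second comes out with a reaction energy in electronic energy between the separate, relaxed molecules of the two sides at PBE0-D3(BJ)/def2-TZVP//B3LYP-D3(BJ)/def2-SVP in the gas phase that comes to 2.9 kcal/mol. The third has a reaction energy in electronic energy between the separate, relaxed molecules of the two sides at M06-2X/6-31G(d)//B3LYP-D3(BJ)/def2-SVP in the gas phase that comes to 0.5 kcal/mol. The fourth has a reaction energy in electronic energy between the separate, relaxed molecules of the two sides at M06-2X/6-311+G(d,p)//B3LYP-D3(BJ)/def2-SVP in the gas phase that comes to -0.2 kcal/mol.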